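On seeing `C[C:6]#[N+:9][CH2-:8].C[C:4]#[C:3]c1ccoc1>>C[C:6]1=[N:9][CH2:8][C:4](C)=[C:3]1c1ccoc1` the forecaster thought of the methylene carbon C8 as the end that would push electrons into the triple bond. The step drawn here, read from left to right, is a 1,3-dipolar cycloaddition of a nitrile ylide to an alkyne. Partner A is `[CH2-:8][N+:9]#[C:6]C`, which bears C6, C8 and N9, and partner B is `C[C:4]#[C:3]c1ccoc1`, which bears C3 and C4. The drawing settles some things at once. Partner A has a methyl group on C6, a formal positive charge on N9 and a formal negative charge on C8. Partner B has a methyl group on C4 and the furyl ring on C3. Two bonds form, C6-C3 and C8-C4, and the triple bonds between C3 and C4 and between C6 and N9 are drawn double in the product. The product `CC1=NCC(C)=C1c1ccoc1` is drawn with a five-membered ring.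

The drawing leaves the real questions open. Which new bond would be the tighter one at the transition state? The forecaster reasoned that partner A would be a strongly nucleophilic dipole with its high-lying filled orbital concentrated on C8, but was probably mistaken about the site, since in a simple nitrile ylide that orbital is usually taken to be larger on the nitrile carbon, C6. It reasoned that partner B would be unactivated, and that donation into its empty pi orbital should govern the encounter. The forecaster thought that the furyl ring would polarize this orbital toward C4. Because on the forecaster's premises C8-C4 should carry the stabilization, the forecaster expected that bond to be considerably more advanced than C6-C3. It reasoned that the furyl ring would also slightly retard attack at C3. That should leave C8-C4 clearly the shorter contact, with C6-C3 still stretched. Where on the path should the transition state lie? The forecaster argued that trading two pi bonds for two sigma bonds should make the step strongly exothermic, and that the transition state should therefore come early. How high should the barrier be? The forecaster judged the barrier from the partners as drawn, a reactive dipole meeting an unactivated alkyne that bears a methyl group and a furyl ring.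

Now the calculation, and a plain question comes before any energy: is there one event to cross or several? Along the path the bonds change in one stage, and the transition state has a single imaginary frequency of 335i cm-1. How long are the two contacts there? The optimised structure has C6-C3 measuring 2.46 Å at the transition state. The forecast of 2.50 Å for C6-C3 is 0.04 Å longer than the calculated value and counts as a hit. At the other end of partner A the saddle point has C8-C4 measuring 2.49 Å. The forecast of 2.22 Å for C8-C4 is 0.27 Å shorter than the calculated value. For scale, the path ends with C6-C3 measuring 1.49 Å at the product end of the path and C8-C4 measuring 1.50 Å. How is the motion across the saddle shared? Of the stretching of the two forming bonds in the imaginary mode, C6-C3 makes up 32%; of the stretching of the two forming bonds in the imaginary mode, C8-C4 makes up 68%.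

Lengths alone leave open how far the bonding has come, and judging that needs a yardstick: by bond order is meant the Wiberg bond order in the IAO basis, by charge the IAO charge, at B3LYP-D3(BJ)/def2-SVP. The saddle point shows C6-C3 with a bond order of 0.18 at the transition state and C8-C4 with a bond order of 0.21. Inside the partners the same geometry shows C3-C4 with a bond order of 2.53 and C8-N9 with a bond order of 1.42. C6-C3 has covered 17% of the way to its product bond order, and C8-C4 has covered 21% of the way to its product bond order. On average the two forming bonds stand at 19% of their change in bond order. At the transition state, C8-C4 and C6-C3 are about equally far along. In both length and bond order they are more alike than the forecaster expected when it put C8-C4 clearly ahead. The blind forecast that the transition state would be early holds: the transition state is early.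

What does it cost to bend the partners into this geometry? Any answer needs a convention: energies are given in electronic energy with zero-point energy at ωB97M-V/def2-TZVP//B3LYP-D3(BJ)/def2-SVP in the gas phase, unless something else is named, and a barrier is counted from the separated molecules. The electronic distortion energy of partner A at B3LYP-D3(BJ)/def2-SVP in the gas phase, 11.2 kcal/mol, is larger than that of partner B, 8.0 kcal/mol. What do the bent partners get back from each other? They meet with an electronic interaction energy of -11.4 kcal/mol between the two distorted partners at the transition state at B3LYP-D3(BJ)/def2-SVP in the gas phase. How much does the whole step release? The calculation gives a -89.6 kcal/mol reaction energy in electronic energy with zero-point energy between the separate, relaxed molecules of the two sides at ωB97M-V/def2-TZVP//B3LYP-D3(BJ)/def2-SVP in the gas phase. And the climb itself? One estimate is a barrier in electronic energy above the separated molecules at B3LYP-D3(BJ)/def2-SVP in the gas phase that comes to 7.9 kcal/mol. The figure that answers the question is a barrier in electronic energy with zero-point energy above the separated molecules at ωB97M-V/def2-TZVP//B3LYP-D3(BJ)/def2-SVP in the gas phase that comes to 11.1 kcal/mol. The blind forecast of 10.0 kcal/mol for the barrier in electronic energy with zero-point energy above the separated molecules at ωB97M-V/def2-TZVP//B3LYP-D3(BJ)/def2-SVP in the gas phase lies 1.1 kcal/mol under the calculated value and counts as a hit.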